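Notes to self, one step to keep: `CC/[N:2]=[N+:8](\C)[N-:4]C(C)=O.Br[C:5]#[CH:9]>>CC[N:2]1[N:8](C)[N:4](C(C)=O)[C:5](Br)=[CH:9]1`.

The forecaster pictured a chain of three nitrogens closing onto the two carbons of an alkyne. The step drawn here, read from left to right, is a 1,3-dipolar cycloaddition of an azimine to an alkyne. Partner A is `CC/[N:2]=[N+:8](\C)[N-:4]C(C)=O`, which bears N2, N4 and N8, and partner B is `[CH:9]#[C:5]Br`, which bears C5 and C9.

Reading the drawing first. N2 carries the ethyl group. N8, in the middle of the chain, carries a methyl group and the formal plus charge. N4 carries the acetyl group and the formal minus charge. C5 bears the bromine and C9 bears the hydrogen. Two bonds form, N2-C9 and N4-C5. The chain and the alkyne close a five-membered ring of three nitrogens and two carbons. N2-N8 drops to a single bond. C9-C5 is drawn triple on the left and double on the right. Both formal charges are gone in the drawn product.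

Now the forecast, from structures alone. The forecaster reasoned that partner A would have a high-lying occupied orbital and would react readily. The bromine on C5 should polarize the triple bond and lower the empty orbital of the alkyne. The acetyl group on N4 should temper that end of the dipole. The forecaster inferred a barrier height from these effects, counted above the complex of the two partners.

The two new bonds should develop at different paces. N2 should be the more nucleophilic end, and C9 should be the less encumbered carbon. The forecaster expected N2-C9 to be the more advanced bond. The forecaster thought N4-C5 would be more reluctant, with an acetyl group on one end and bromine on the other. It reasoned that this bond would lag and stay distinctly longer. Both bonds should still be beyond their final values at the transition state. The forecaster concluded that the transition state would be central.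

Now the calculation, energies first. Unless something else is named, an energy here is an electronic energy at PBE0-D3(BJ)/def2-TZVP on geometries from B3LYP-D3(BJ)/def2-SVP in the gas phase, and a barrier is counted from the complex of the two partners. Keep the two starting points apart in what comes next. Over the whole step the calculation gives a reaction energy of -58.4 kcal/mol in electronic energy between the minima at the two ends of the path at PBE0-D3(BJ)/def2-TZVP//B3LYP-D3(BJ)/def2-SVP in the gas phase. How high is the pass? The separated molecules face a barrier in electronic energy above the separated molecules at B3LYP-D3(BJ)/def2-SVP in the gas phase that comes to 6.9 kcal/mol. What does each partner pay to get into shape? The 8.0 kcal/mol of electronic energy to distort partner A, the 12.5 kcal/mol of electronic energy to distort partner B and the electronic interaction energy of -13.6 kcal/mol between them add up to the barrier of 6.9 kcal/mol in electronic energy above the separated molecules at B3LYP-D3(BJ)/def2-SVP in the gas phase. Side by side, the electronic distortion energy of partner A at B3LYP-D3(BJ)/def2-SVP in the gas phase, 8.0 kcal/mol, is smaller than that of partner B, 12.5 kcal/mol. Back at the complex of the two partners, the step faces a barrier in electronic energy above the complex of the two partners at PBE0-D3(BJ)/def2-TZVP//B3LYP-D3(BJ)/def2-SVP in the gas phase that comes to 18.4 kcal/mol. The blind forecast of 14.0 kcal/mol for the barrier in electronic energy above the complex of the two partners at PBE0-D3(BJ)/def2-TZVP//B3LYP-D3(BJ)/def2-SVP in the gas phase was 4.4 kcal/mol too low.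

On to the geometry of the transition state. The optimised structure has N2-C9 measuring 2.12 Å at the transition state. The forecast of 2.20 Å for N2-C9 was 0.08 Å too long, which counts as a hit. For the other new bond, the calculation has N4-C5 measuring 2.28 Å. The forecast of 2.42 Å for N4-C5 was 0.14 Å too long, which counts as a hit. The finished ring has N2-C9 measuring 1.41 Å at the product end of the path and N4-C5 measuring 1.43 Å.

Next, the electrons. Charges are IAO charges and bond orders are Wiberg bond orders in the IAO basis, at B3LYP-D3(BJ)/def2-SVP. The two forming bonds show an N2-C9 bond order of 0.34 at the transition state and an N4-C5 bond order of 0.25. Among the bonds already present, the same structure has an N2-N8 bond order of 1.36, a C9-C5 bond order of 2.49 and an N8-N4 bond order of 1.27.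

What do the orbitals and the charge flow look like? Partner A brings the HOMO of partner A at -6.1 eV at B3LYP-D3(BJ)/def2-SVP and the LUMO of partner A at -1.8 eV at B3LYP-D3(BJ)/def2-SVP. Partner B brings the HOMO of partner B at -7.4 eV at B3LYP-D3(BJ)/def2-SVP and the LUMO of partner B at 0.0 eV at B3LYP-D3(BJ)/def2-SVP. Across the pair, the gap from the HOMO of partner B to the LUMO of partner A at B3LYP-D3(BJ)/def2-SVP, 5.6 eV, is smaller than the gap from the HOMO of partner A to the LUMO of partner B at B3LYP-D3(BJ)/def2-SVP, 6.1 eV. Partner A has given up 0.08 e of charge at the transition state, and partner B has taken up 0.08 e of charge at the transition state.

How far has the step come at the saddle point? N2-C9 has covered 31% of the way to its product bond order at the transition state, and N4-C5 has covered 25% of the way to its product bond order. On average the two forming bonds stand at 28% of their change in bond order. Along the path the bonds change in one stage. The blind forecast that the transition state would be central does not hold: the transition state is early. With the geometries unchanged, a better level, ωB97M-V/def2-TZVP, gives this step a barrier of 20.6 kcal/mol above the complex of the two partners and a reaction energy of -56.3 kcal/mol.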